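`[CH:8]#[N+:1][CH2-:3].CC(C)N(C)[C:2]#[N:9]`

Two bonds to make, C8-C2 and C3-N9, and none drawn as breaking: `[CH:8]#[N+:1][CH2-:3].CC(C)N(C)[C:2]#[N:9]>>CC(C)N(C)[C:2]1=[N:9][CH2:3][N:1]=[CH:8]1`. As drawn, from left to right, this step is a 1,3-dipolar cycloaddition of a nitrile ylide to a cyano group. The ylide is a chain of three heavy atoms: C8 carries one hydrogen and a triple bond to N1, N1 has the formal plus charge and a single bond to C3, and C3 is a methylene end with the formal minus charge. The cyano group of the partner is C2 triple-bonded to N9. C2 also carries an amine nitrogen with one methyl group and one isopropyl group on it; N9 is terminal, with nothing else on it. C8-C2 forms between the ylide's hydrogen-bearing end and the cyano carbon, and C3-N9 forms between the methylene end and the cyano nitrogen. The product has a five-membered ring, running C2, N9, C3, N1, C8. C2-N9 is a double bond there, the link between C8 and N1 is a double bond too, and C3 is a neutral methylene between the two ring nitrogens, with no formal charges left in the molecule. The structures are the gas-phase ones throughout, and a solvent model is laid on them in single-point calculations; the barriers told here are electronic energies, all at B3LYP-D3(BJ)/def2-SVP; as its zero a barrier has the separated molecules. For this step a barrier of 6.7 kcal/mol in the gas phase stands beside one of 11.0 kcal/mol in a conductor-like polarizable continuum model of acetonitrile, a shift of +4.3 kcal/mol with the change of medium. In the class as counted, 34 steps, the shifts centre on a median of +2.0 kcal/mol, with eight of ten inside +0.4 kcal/mol to +3.8 kcal/mol; this step is one of the counted; it lies above that span. For a further step that belongs to this class, to get the barrier in the conductor-like model of acetonitrile, add 2.0 kcal/mol to the one in the gas phase, plus or minus 1.8 kcal/mol, the span's greatest distance from the median; the margin tells how well the one medium's barrier can stand in for the other's, nothing on the continuum model's accuracy; more than half of the median shift is margin here (1.8 kcal/mol of 2.0 kcal/mol): the direction carries to a further step, the size much less so. Worked through for this step, 6.7 kcal/mol plus 2.0 kcal/mol equals 8.7 kcal/mol; computed in the conductor-like model of acetonitrile, the barrier is 11.0 kcal/mol, and that leaves 2.3 kcal/mol, outside the margin; with nothing added the gap would be 4.3 kcal/mol.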